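What can be read off the drawings before any energy is known? The diene `[CH2:3]=[CH:5][CH:8]=[CH2:6]` carries nothing but hydrogen on its four carbons, with C3 and C6 as the methylene ends. In `O=C/[CH:2]=[CH:1]/c1ccco1` the reacting alkene is C2-C1: C2 bears the aldehyde group, C1 bears the furyl ring. The product `O=C[C@H:2]1[CH2:3][CH:5]=[CH:8][CH2:6][C@@H:1]1c1ccco1` has a ring of six carbons. C3-C2 forms and C6-C1 forms, C5-C8 rises to a double bond, and C3-C5, C8-C6 and C2-C1 each drop to a single bond. At the saddle point the reacting atoms form a ring of six atoms, and the path asked about is the exo one, with the aldehyde group s-cis to the reacting double bond beside it.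

How high would one put the climb from the drawings alone? The forecaster reasoned that the aldehyde group conjugated to the alkene should make the addition easier. It thought that the furyl ring would take some of that reactivity back. The forecaster judged that the exo approach should carry only a slight penalty. For the reaction energy, the forecaster reasoned that trading two pi bonds for two sigma bonds should release a great deal of energy, and it expected the lost conjugation of the enal and the furyl ring to trim the gain.

A number means nothing until its convention is fixed: barriers are counted from the separated molecules; unless something else is named they are given in electronic energy, in the gas phase, at ωB97M-V/def2-TZVP//B3LYP-D3(BJ)/def2-SVP. With that settled, the calculation finds a barrier in electronic energy above the separated molecules at ωB97M-V/def2-TZVP//B3LYP-D3(BJ)/def2-SVP in the gas phase that comes to 19.3 kcal/mol. On the height of the climb, the blind forecast of 18.0 kcal/mol for the barrier in electronic energy above the separated molecules at ωB97M-V/def2-TZVP//B3LYP-D3(BJ)/def2-SVP in the gas phase came out 1.3 kcal/mol too low, which counts as a hit. The blind forecast of -38.0 kcal/mol for the reaction energy in electronic energy between the separate, relaxed molecules of the two sides at ωB97M-V/def2-TZVP//B3LYP-D3(BJ)/def2-SVP in the gas phase came out 2.5 kcal/mol too high.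

Which kind of energy is meant, though? Taken one kind onward, the same saddle point has a barrier in electronic energy with zero-point energy above the separated molecules at ωB97M-V/def2-TZVP//B3LYP-D3(BJ)/def2-SVP in the gas phase that comes to 21.3 kcal/mol. The thermal step yields a barrier in enthalpy above the separated molecules at ωB97M-V/def2-TZVP//B3LYP-D3(BJ)/def2-SVP in the gas phase that comes to 20.3 kcal/mol. Next comes a barrier in free energy (harmonic, 1 atm) above the separated molecules at ωB97M-V/def2-TZVP//B3LYP-D3(BJ)/def2-SVP in the gas phase that comes to 34.1 kcal/mol. With the other treatment of the low modes, the step shows a barrier in free energy (low modes after Grimme, 1 atm) above the separated molecules at ωB97M-V/def2-TZVP//B3LYP-D3(BJ)/def2-SVP in the gas phase that comes to 34.6 kcal/mol. The standard state of a free energy for dissolved species is a fixed concentration of one mole per litre for every species, in place of a fixed gas pressure. Quoted that way, the step has a barrier in free energy (harmonic, 1 M) above the separated molecules at ωB97M-V/def2-TZVP//B3LYP-D3(BJ)/def2-SVP in the gas phase that comes to 32.2 kcal/mol.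

Does the level of theory matter on unchanged geometries? Side by side, keeping the structures of the saddle point and of the minima on both sides as B3LYP-D3(BJ)/def2-SVP gave them, the barrier in electronic energy above the separated molecules in the gas phase is 13.7 kcal/mol at B3LYP-D3(BJ)/def2-SVP, 14.8 kcal/mol at M06-2X/6-31G(d), 18.8 kcal/mol at M06-2X/def2-TZVP, 19.5 kcal/mol at ωB97X-D/6-311+G(d,p) and 19.3 kcal/mol at ωB97M-V/def2-TZVP. As shifts, set against B3LYP-D3(BJ)/def2-SVP, M06-2X/def2-TZVP//B3LYP-D3(BJ)/def2-SVP raises the barrier, counted from the separated molecules, by 5.1 kcal/mol, both in electronic energy in the gas phase; likewise, set against B3LYP-D3(BJ)/def2-SVP, ωB97X-D/6-311+G(d,p)//B3LYP-D3(BJ)/def2-SVP raises the barrier, counted from the separated molecules, by 5.7 kcal/mol, both in electronic energy in the gas phase.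

And a surrounding medium? For the polar case, going from the gas phase to the SMD (solvation model based on density) continuum model of acetonitrile at B3LYP-D3(BJ)/def2-SVP, in electronic energy, raises the barrier, counted from the separated molecules, by 1.7 kcal/mol. For the other solvent, going from the gas phase to the SMD (solvation model based on density) continuum model of toluene at B3LYP-D3(BJ)/def2-SVP, in electronic energy, raises the barrier, counted from the separated molecules, by 1.2 kcal/mol.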